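The bonds to be made in the reaction `[CH:2]#[N+:4][CH2-:3].C[C:7](C1CC1)=[CH2:8]>>C[C@@:7]1(C2CC2)[CH2:3][N:4]=[CH:2][CH2:8]1` are C2-C8 and C3-C7, and no bond breaks outright. As drawn, from left to right, this step is a 1,3-dipolar cycloaddition of a nitrile ylide to an alkene. The nitrile ylide is an open chain of three heavy atoms. C2 is a methine carbon at one end, bearing one hydrogen. N4 stands in the middle of the chain and carries a formal positive charge, and a triple bond joins it to the methine carbon. C3 at the other end is a methylene carbon with two hydrogens and a formal negative charge, held to N4 by a bond drawn single. The alkene partner has its double bond between C7 and C8. C8 is a bare methylene end with two hydrogens and no substituent. C7 carries both substituents of the alkene: a methyl group and a cyclopropyl group, whose three-membered ring stays intact as drawn on both sides of the arrow. The methine carbon C2 pairs with the methylene end C8, and the methylene carbon C3 pairs with the substituted carbon C7. C8-C7 drops to a single bond. The product holds a new five-membered ring of C7, C3, N4, C2 and C8, with a carbon-nitrogen double bond in the place of the triple bond. C7 is now a quaternary stereocentre bearing the methyl and cyclopropyl groups, C3 and C8 are ring methylene carbons, and C2 keeps its one hydrogen. Electronic energies in the gas phase, barriers from the separated molecules; both levels on geometries from B3LYP-D3(BJ)/def2-SVP. 10.7 kcal/mol at M06-2X/def2-TZVP, 10.5 kcal/mol at ωB97M-V/def2-TZVP: this step's barrier moves by -0.2 kcal/mol between the two. The class's own record, 104 steps computed alike: a median move of -0.2 kcal/mol, eight of ten from -0.5 kcal/mol to +0.1 kcal/mol: this step lies inside that span. Between M06-2X/def2-TZVP and ωB97M-V/def2-TZVP the class's median move is small, -0.2 kcal/mol: on a next step of this class computed alike it is the allowance that counts: 0.3 kcal/mol around the barrier at M06-2X/def2-TZVP with the median added, as in eight of ten or more of these steps. On this step itself 10.7 kcal/mol with the median added gives 10.5 kcal/mol, 0.0 kcal/mol from the 10.5 kcal/mol at ωB97M-V/def2-TZVP: within that allowance; without the median added the miss is 0.2 kcal/mol; this step is itself among the 104 steps counted.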